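`C[Se:8]c1ccoc1.C1CC1[C:1](=[O:9])[O:3][OH:5]`

Let's start with what is on the board. Se8 carries a methyl group and a five-membered ring with one ring oxygen, bonded through a ring carbon. In the other partner, a cyclopropyl ring sits on C1, and C1 bears the carbonyl oxygen O9 and the peroxy chain O3-O5, with H5 at its end.

The whole change, labels included, is `C[Se:8]c1ccoc1.C1CC1[C:1](=[O:9])[O:3][OH:5]>>C[Se@@:8](c1ccoc1)=[O:5].C1CC1[C:1]([OH:9])=[O:3]`.

The step drawn here, read from left to right, is an oxidation of a selenide to the selenoxide by a peracid.

Reading across the arrow, O5 ends up on selenium and H5 ends up on O9. Se8-O5 forms and H5-O9 forms, two new bonds. O5-H5 breaks and O5-O3 breaks. In the drawing, O3-C1 rises to a double bond and C1-O9 drops to a single bond.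

The saddle point and the minima on both sides were optimised at B3LYP-D3(BJ)/def2-SVP. Every other level we discuss today is a single point on those geometries. That leaves two questions for us. What does going to each other level do to the barrier of this step? And how high is that barrier at each level?

Energies are given in electronic energy at B3LYP-D3(BJ)/def2-SVP in the gas phase and a barrier is counted from the complex of the two partners, unless something else is named.

Our opening stop is the dispersion term. At B3LYP-D3(BJ)/def2-SVP, in electronic energy, the D3(BJ) dispersion term raises the barrier, counted from the complex of the two partners, by 3.1 kcal/mol.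

Our next stop is the remaining level. With B3LYP-D3(BJ)/def2-SVP as the reference, PBE0-D3(BJ)/def2-TZVP//B3LYP-D3(BJ)/def2-SVP gives a barrier, counted from the complex of the two partners, that is 1.4 kcal/mol higher, in electronic energy in the gas phase.

Now we can write up the barriers themselves, taking the levels in that same order. For this one saddle point, the barrier in electronic energy above the complex of the two partners in the gas phase, always with the saddle point and the minima on both sides as optimised at B3LYP-D3(BJ)/def2-SVP, comes to 10.7 kcal/mol at B3LYP-D3(BJ)/def2-SVP, 7.6 kcal/mol at B3LYP/def2-SVP and 12.1 kcal/mol at PBE0-D3(BJ)/def2-TZVP.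

One more column goes on the board: how much energy separates the two ends of the path? We begin with a reaction energy of -32.8 kcal/mol in electronic energy between the minima at the two ends of the path at B3LYP-D3(BJ)/def2-SVP in the gas phase.

Beside it we write a reaction energy of -35.5 kcal/mol in electronic energy between the minima at the two ends of the path at B3LYP/def2-SVP//B3LYP-D3(BJ)/def2-SVP in the gas phase.

The third entry is a reaction energy of -38.3 kcal/mol in electronic energy between the minima at the two ends of the path at PBE0-D3(BJ)/def2-TZVP//B3LYP-D3(BJ)/def2-SVP in the gas phase.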